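Notes to self on `Cl[C:7]([CH:4]=[CH2:9])=[CH2:8].CO/[CH:1]=[CH:5]/[N+](=O)[O-]>>CO[C@H:1]1[CH2:8][C:7](Cl)=[CH:4][CH2:9][C@@H:5]1[N+](=O)[O-]`. Start with what is drawn. The diene `[CH2:9]=[CH:4][C:7](=[CH2:8])Cl` carries a chlorine on C7, an inner carbon of the chain; its ends C8 and C9 are plain methylene groups. The alkene `CO/[CH:1]=[CH:5]/[N+](=O)[O-]` has a methoxy group on C1 and a nitro group on C5, trans across the double bond. Two bonds form: C9-C5 is a new bond and C8-C1 is a new bond. C9-C4 drops to a single bond, C7-C8 drops to a single bond, C5-C1 drops to a single bond, and C4-C7 rises to a double bond. The reacting atoms make a ring of six at the transition state, and the shape is endo.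

The forecaster reasoned that the nitro group pulls density out of the alkene while the methoxy group pushes some back. It reasoned that the alkene should therefore be a decent partner, though a weaker one than a bare nitroalkene. The forecaster thought the chlorine would leave the diene close to an unsubstituted one in reactivity. From that it expected a barrier typical of a moderately activated cycloaddition. The forecaster expected a strong release of energy, since two pi bonds would be traded for two sigma bonds.

Convention before any energy: what follows is electronic energy at ωB97M-V/def2-TZVP on geometries from B3LYP-D3(BJ)/def2-SVP in the gas phase wherever nothing else is named, with each barrier counted from the separated molecules. For the saddle point the calculation gives a 23.1 kcal/mol barrier in electronic energy above the separated molecules at ωB97M-V/def2-TZVP//B3LYP-D3(BJ)/def2-SVP in the gas phase. On the height, the blind forecast of 19.0 kcal/mol for the barrier in electronic energy above the separated molecules at ωB97M-V/def2-TZVP//B3LYP-D3(BJ)/def2-SVP in the gas phase was 4.1 kcal/mol too low. The product side comes out with a reaction energy in electronic energy between the separate, relaxed molecules of the two sides at ωB97M-V/def2-TZVP//B3LYP-D3(BJ)/def2-SVP in the gas phase that comes to -46.0 kcal/mol. The blind forecast of -38.0 kcal/mol for the reaction energy in electronic energy between the separate, relaxed molecules of the two sides at ωB97M-V/def2-TZVP//B3LYP-D3(BJ)/def2-SVP in the gas phase was 8.0 kcal/mol too high.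

Now the kinds of energy, one after another. With zero-point energy I get a 24.5 kcal/mol barrier in electronic energy with zero-point energy above the separated molecules at ωB97M-V/def2-TZVP//B3LYP-D3(BJ)/def2-SVP in the gas phase. Next comes a 23.7 kcal/mol barrier in enthalpy above the separated molecules at ωB97M-V/def2-TZVP//B3LYP-D3(BJ)/def2-SVP in the gas phase. The harmonic free energy is a 38.1 kcal/mol barrier in free energy (harmonic, 1 atm) above the separated molecules at ωB97M-V/def2-TZVP//B3LYP-D3(BJ)/def2-SVP in the gas phase. Treating the low modes differently leaves a 38.6 kcal/mol barrier in free energy (low modes after Grimme, 1 atm) above the separated molecules at ωB97M-V/def2-TZVP//B3LYP-D3(BJ)/def2-SVP in the gas phase. The standard state of a free energy for dissolved species is a fixed reference concentration for every species, in place of the fixed reference pressure used for a gas. On that state the computed value is a 36.7 kcal/mol barrier in free energy (low modes after Grimme, 1 M) above the separated molecules at ωB97M-V/def2-TZVP//B3LYP-D3(BJ)/def2-SVP in the gas phase.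

Then the levels, same geometries throughout: the barrier in electronic energy above the separated molecules in the gas phase, always with the saddle point and the minima on both sides as optimised at B3LYP-D3(BJ)/def2-SVP, comes to 16.3 kcal/mol at B3LYP-D3(BJ)/def2-SVP, 26.3 kcal/mol at B3LYP/6-31G(d), 15.9 kcal/mol at B3LYP-D3(BJ)/6-31G(d), 22.1 kcal/mol at M06-2X/def2-TZVP and 23.1 kcal/mol at ωB97M-V/def2-TZVP. Against the geometry's own level, going from B3LYP-D3(BJ)/def2-SVP to B3LYP/6-31G(d)//B3LYP-D3(BJ)/def2-SVP, in electronic energy in the gas phase, raises the barrier, counted from the separated molecules, by 10.0 kcal/mol. Also, going from B3LYP-D3(BJ)/def2-SVP to M06-2X/def2-TZVP//B3LYP-D3(BJ)/def2-SVP, in electronic energy in the gas phase, raises the barrier, counted from the separated molecules, by 5.8 kcal/mol. Solvent models close the notes: going from the gas phase to the SMD (solvation model based on density) continuum model of acetonitrile at B3LYP-D3(BJ)/def2-SVP, in electronic energy, lowers the barrier, counted from the separated molecules, by 1.1 kcal/mol, and going from the gas phase to the SMD (solvation model based on density) continuum model of toluene at B3LYP-D3(BJ)/def2-SVP, in electronic energy, moves the barrier, counted from the separated molecules, by 0.0 kcal/mol, which counts as about the same.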